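For the step `[CH:7]#[N+:4][CH2-:8].C[C:9](C)=[CH:3][N+](=O)[O-]>>C[C:9]1(C)[CH2:8][N:4]=[CH:7][C@H:3]1[N+](=O)[O-]`, which bonds change between the labelled atoms, and what does its barrier come to? In the nitrile ylide, C7 carries one hydrogen and a triple bond to N4, which has a formal positive charge; N4 also bears C8, a methylene end with a formal negative charge. In the alkene, C9 carries two methyl groups and a double bond to C3, which carries one hydrogen and a nitro group. As drawn, from left to right, this step is a 1,3-dipolar cycloaddition of a nitrile ylide to an alkene. Two bonds form: C7-C3 joins the hydrogen-bearing end of the ylide to the nitro-bearing alkene carbon, and C8-C9 joins the methylene end to the carbon with the two methyl groups. C3-C9 drops to a single bond. The new bonds close a five-membered ring of C3, C9, C8, N4 and C7, in which a double bond joins N4 to C7 and the formal charges on N4 and C8 are gone. C9 is now a ring carbon with four carbon neighbours, and C3 is a drawn stereocentre carrying the nitro group. Electronic energies in the gas phase, barriers from the separated molecules; both levels on geometries from B3LYP-D3(BJ)/def2-SVP. Between B3LYP-D3(BJ)/def2-SVP and ωB97M-V/def2-TZVP this step's barrier moves by +2.8 kcal/mol: from 3.8 kcal/mol to 6.6 kcal/mol. The moves of 250 steps computed alike in its class have the median +2.9 kcal/mol; between +2.4 kcal/mol and +3.5 kcal/mol fall eight of ten moves: this step lies inside that span. The barrier at ωB97M-V/def2-TZVP of a next step computed alike is estimated by its barrier at B3LYP-D3(BJ)/def2-SVP with the class's median added, give or take 0.6 kcal/mol: no fewer than eight of ten counted steps lay within the allowance. This step's own barriers, 3.8 kcal/mol at B3LYP-D3(BJ)/def2-SVP and 6.6 kcal/mol at ωB97M-V/def2-TZVP, differ by 2.8 kcal/mol; once the median is added the distance is 0.1 kcal/mol (the sum: 6.7 kcal/mol): within the allowance. None of the 250 steps counted is this step.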